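`C[N+:4](=[CH2:8])[N-:6]C(=O)C(F)(F)F.C/[CH:1]=[CH:5]\[N+](=O)[O-]>>C[N:4]1[CH2:8][C@H:5]([N+](=O)[O-])[C@H:1](C)[N:6]1C(=O)C(F)(F)F`

`C[N+:4](=[CH2:8])[N-:6]C(=O)C(F)(F)F.C/[CH:1]=[CH:5]\C=O>>C[N:4]1[CH2:8][C@H:5](C=O)[C@H:1](C)[N:6]1C(=O)C(F)(F)F`

The two reactions shown share their class: either one, taken from left to right as drawn, is a 1,3-dipolar cycloaddition of an azomethine imine to an alkene.

The two reactions differ in one group: the nitro member carries a nitro group on C5, and the formyl member carries a formyl group on the same atom. The atom bonded to C5 is a nitrogen in the nitro member and a carbon in the formyl member. The left-hand side of each reaction holds two separate molecules. One is the same azomethine imine in both members: N4 bears a methyl group and a positive formal charge and is double-bonded to the methylene carbon C8, while N6, bonded to N4, bears a negative formal charge and a trifluoroacetyl group. The other is an alkene with its double bond between C1 and C5, a methyl group on C1 and the varied group on C5. The right-hand side of each reaction holds one molecule, a five-membered ring of N4, C8, C5, C1 and N6. It has two new bonds, C8-C5 and N6-C1. No bond is gone entirely: C8-N4 drops to a single bond, C5-C1 drops to a single bond, and the formal charges on N4 and N6 are gone. The varied group stays on C5 on both sides. That atom is an end of the new bond C8-C5 and of C5-C1, and it is next to C1, an end of the new bond N6-C1.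

A reaction energy is, for both members, the difference between the separate, relaxed molecules of the two sides, left-hand side subtracted from right-hand side; reaction energies are ranked with their signs, the more negative being the lower, and not ranked at 1.0 kcal/mol or less apart; reactants and products keep the structures optimised at B3LYP-D3(BJ)/def2-SVP, at whichever level their energy is computed; the four reaction energies are electronic energies, computed for the gas phase.

Taken at B3LYP/def2-SVP, the reaction energy is -36.3 kcal/mol in the nitro member's case and -29.5 kcal/mol in the formyl member's, so that the nitro member lies 6.8 kcal/mol lower.

At B3LYP-D3(BJ)/def2-SVP the reaction energy of the nitro member is -46.2 kcal/mol and that of the formyl member -39.1 kcal/mol: the nitro member is lower in reaction energy by 7.1 kcal/mol.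

The difference, the formyl member's reaction energy less the nitro member's, is itself a reaction energy: that of a formal exchange, the formyl member's reaction run forwards and the nitro member's run backwards.

The nitro member's reaction energy shifts by -9.9 kcal/mol between B3LYP/def2-SVP and B3LYP-D3(BJ)/def2-SVP; the formyl member's shifts by -9.6 kcal/mol; with its sign, the difference is +6.8 kcal/mol before and +7.1 kcal/mol after the change, 0.3 kcal/mol apart.

For 113 pairs from 146 reactions of the class, a reaction energy shifts by 8.4 kcal/mol in the median, a difference by 0.6 kcal/mol (sizes only); eight in ten differences change by 1.3 kcal/mol at most; 79 pairs can be ranked at B3LYP/def2-SVP, and at B3LYP-D3(BJ)/def2-SVP the ranking is unchanged in 70, reversed in 1 and lost, as too close, in 8; this pair was itself counted.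

Given a further pair from this class, the difference at B3LYP-D3(BJ)/def2-SVP can be put equal to the one at B3LYP/def2-SVP, a rule that is off by 1.3 kcal/mol or less eight times out of ten; of the 79 ranked pairs the ranking survives in 70; one reaction energy alone shifts by 8.4 kcal/mol in the median, at least double the 0.6 kcal/mol of a difference; the 1.3 kcal/mol reflects how the differences scatter, not how accurate either level is.

This pair: a change of 0.3 kcal/mol in the difference, within the 1.3 kcal/mol that covers eight pairs in ten; the nitro member stays the lower member, at B3LYP/def2-SVP and at B3LYP-D3(BJ)/def2-SVP.

How often such an estimate holds was counted on some computed cases of the class; for further cases it may hold less often.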